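Notes to self, one ring, one step. The forecaster could see the structures, the bonds that change, the level, the medium and what was being asked. It could see no energy, no length and no bond order from the calculation.

The step as drawn: `CN1[CH2:6][C:9](c2ccccc2F)=[C:2](C)[CH2:3]1>>Cn1[cH:6][c:9](-c2ccccc2F)[c:2](C)[cH:3]1.[H][H]`.

As drawn, from left to right, this step is a loss of dihydrogen from a five-membered ring (a 1,4-elimination across the ring).

Walk round the ring on the left. It has five atoms: the nitrogen, C6, C9, C2 and C3. The nitrogen carries a methyl group, and C6 and C3 are its two ring neighbours. C9 carries the fluorophenyl group, with the fluorine on the aryl carbon next to the point of attachment. C2 carries a methyl group, and C9 and C2 are joined by the double bond of the left-hand structure. H6 sits on C6 and H3 sits on C3. Neither side of the drawing has a formal charge. One bond forms, H6-H3, and two break, H6-C6 and C3-H3. H6 and H3 start on two different carbons and end bonded to each other, and the ring on the right keeps all three of its substituents.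

The forecaster pictured H6-C6 and C3-H3 breaking in unison, with H6 and H3 joining to give dihydrogen. It reasoned that six electrons would move in a cyclic array through those two bonds and the central double bond. The forecaster thought the two hydrogens must approach each other across the ring, and it judged that this requirement would cost energy. The forecaster argued that the nitrogen lone pair could donate into the developing pi system at C3 and C6, and that this would ease the climb compared with the all-carbon case. The aryl group should conjugate with the forming ring and should help the transition state slightly. The forecaster judged the two breaking bonds nearly equivalent, so the transition state should be symmetric. It expected both bonds stretched but still unsevered at that point. It expected H6-H3 to be close to the bond in free dihydrogen and still longer than it. The forecaster concluded that the transition state would be central. The forecaster guessed a value for the barrier and a length each for C3-H3 and H6-H3.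

Now the computed path. How high is the climb? Barriers are counted from the minimum at the reactant end of the path; unless something else is named they are given in electronic energy, in the gas phase, at ωB97M-V/def2-TZVP//B3LYP-D3(BJ)/def2-SVP. On the geometries optimised at B3LYP-D3(BJ)/def2-SVP, the saddle point's and those of the minima on both sides, the barrier in electronic energy above the minimum at the reactant end of the path in the gas phase comes to 45.6 kcal/mol at B3LYP-D3(BJ)/def2-SVP, 50.1 kcal/mol at B3LYP/6-31G(d), 46.6 kcal/mol at B3LYP-D3(BJ)/def2-TZVP, 49.1 kcal/mol at M06-2X/def2-TZVP and 48.5 kcal/mol at ωB97M-V/def2-TZVP. The blind forecast of 44.0 kcal/mol for the barrier in electronic energy above the minimum at the reactant end of the path at ωB97M-V/def2-TZVP//B3LYP-D3(BJ)/def2-SVP in the gas phase came out 4.5 kcal/mol too low.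

Next comes a reaction energy of 6.5 kcal/mol in electronic energy between the minima at the two ends of the path at ωB97M-V/def2-TZVP//B3LYP-D3(BJ)/def2-SVP in the gas phase.

On to the geometry, carbon by carbon. On the C6 side the optimised structures have H6-C6 measuring 1.11 Å at the reactant end of the path and H6-C6 measuring 1.49 Å at the transition state. On the C3 side they have C3-H3 measuring 1.12 Å at the reactant end of the path and then C3-H3 measuring 1.52 Å at the transition state. The forecast of 1.47 Å for C3-H3 came out 0.05 Å too short, which counts as a hit.

Between the two hydrogens, the path has H6-H3 measuring 0.76 Å at the product end of the path and, at the saddle point, H6-H3 measuring 1.11 Å at the transition state. The forecast of 0.98 Å for H6-H3 came out 0.13 Å too short.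

A convention for the electronic side: by bond order is meant the Wiberg bond order in the IAO basis, by charge the IAO charge, at B3LYP-D3(BJ)/def2-SVP. For the three drawn changes the saddle point has H6-H3 with a bond order of 0.40 at the transition state, H6-C6 with a bond order of 0.49 and C3-H3 with a bond order of 0.46. The bond order of H6-C6 at the transition state, 0.49, and that of C3-H3, 0.46, are about the same. Around the ring the same structure has C6-C9 with a bond order of 1.17 at the transition state, C2-C3 with a bond order of 1.20 and C9-C2 with a bond order of 1.55.

Where do the charges sit on the four reacting atoms? The hydrogen from C6 has 0.10 e on H6 at the reactant end of the path and -0.01 e on H6 at the transition state. Its partner has 0.09 e on H3 at the reactant end of the path and -0.03 e on H3 at the transition state. The carbons have -0.13 e on C6 at the reactant end of the path and -0.09 e on C6 at the transition state. The other ring carbon has -0.13 e on C3 at the reactant end of the path and -0.09 e on C3 at the transition state.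

How does the path itself run? The path runs in one stage. Along the path C3-H3 and H6-C6 change together, and along the path H6-C6 and H6-H3 change together. C3-H3 and H6-C6 are about equally far along at the transition state.

How far have the bonds come at the saddle point? H6-H3 has covered 40% of the way to its product bond order at the transition state. H6-C6 has covered 47% of the way to its product bond order. C3-H3 has covered 50% of the way to its product bond order. The three forming and breaking bonds have made 46% of their change in bond order on average. The blind forecast that the transition state would be central holds: the transition state is central.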